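Which bonds have to be made and which broken, named by their atom labels? The step as drawn holds the answer: `N#CC[N:5]=[N+:6]=[N-:2].CCOC(=O)C[C:4]#[CH:1]>>CCOC(=O)C[c:4]1[n:2][n:6][n:5](CC#N)[cH:1]1`.

As drawn, from left to right, this step is a 1,3-dipolar cycloaddition of an azide to an alkyne.

What are the two molecules on the left? `N#CC[N:5]=[N+:6]=[N-:2]` is an azide: a chain N5, N6, N2, with a positive formal charge on N6, a negative one on N2, and a cyanomethyl group on N5. `[CH:1]#[C:4]CC(=O)OCC` is the ethyl ester of a terminal alkyne: C1 carries a hydrogen, C4 carries a methylene group, and that methylene is joined to the ester carbonyl carbon.

What stands on the right? `CCOC(=O)Cc1cn(CC#N)nn1` is one molecule, a triazole, with a five-membered ring of three nitrogens and two carbons and no formal charges.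

Which bonds are new? N5-C1 forms, and N2-C4 forms.

Which bonds are gone? None breaks outright. C1-C4, a triple bond in the alkyne, is a ring bond of the triazole, and N6-N2, drawn double in the azide, is a ring bond as well.

What sits at the reacting atoms in the ring? N5 bears the cyanomethyl group, C1 its hydrogen, and C4 the methylene of the ester arm, while N2 bears no substituent. The two substituted ring atoms, N5 and C4, have C1 between them.

All energies are electronic energies in the gas phase; the two levels differ in how the energy is computed, not in the structures: the geometries are those of B3LYP-D3(BJ)/def2-SVP; each reaction energy is taken between the separate, relaxed molecules of the two sides. At M06-2X/def2-TZVP this step's reaction energy is -73.3 kcal/mol; at ωB97M-V/def2-TZVP it is -76.7 kcal/mol: the reaction energy shifts by -3.4 kcal/mol. Within the class, over 427 counted steps, the median shift is -3.5 kcal/mol, with eight of ten between -4.5 kcal/mol and -3.1 kcal/mol; this step is among those counted and lies inside that span. As to a further step of the class, take 3.5 kcal/mol off the value at M06-2X/def2-TZVP, and the result estimates that step's reaction energy at ωB97M-V/def2-TZVP; 1.0 kcal/mol is the margin (how far that span reaches from its median); the margin is on the shift between the two levels alone, not on how accurate either level is. For this step the rule yields -73.3 kcal/mol less 3.5 kcal/mol, that is -76.8 kcal/mol; at ωB97M-V/def2-TZVP the calculation gives -76.7 kcal/mol, 0.1 kcal/mol away, inside the margin.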